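Starting from `CC[C:7]1=[CH:2][CH:8]=[CH:5][C@H:4]1[B:1](OC)OC`, to which neighbouring ring carbon does the boron group shift, and what barrier does each shift have?

Both paths share their starting structure and the bond they break. The reactant has a five-membered carbon ring with two double bonds. C4 is the one saturated ring carbon, and it carries a hydrogen and B1, the boron atom with its two methoxy groups. C4 has two ring neighbours: C5, which bears a hydrogen, and C7, which bears the ethyl group. B1-C4 breaks on both paths. The boron stays in the molecule and moves by one ring position, and the double bonds of the ring change places. Each product again has a five-membered ring with two double bonds.

The fork lies in the new bond. The shift away from the group is drawn as `CC[C:7]1=[CH:2][CH:8]=[CH:5][C@H:4]1[B:1](OC)OC>>CC[C:7]1=[CH:4][C@H:5]([B:1](OC)OC)[CH:8]=[CH:2]1`. Here B1-C5 forms, and the boron ends up on a ring carbon that has no bond to C7. C4-C7 rises to a double bond, and so does C8-C2. C5-C8 drops to a single bond, and so does C2-C7. The ethyl group stays on C7, and C5 now carries both the boron and its hydrogen.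

The shift onto the substituted carbon is drawn as `CC[C:7]1=[CH:2][CH:8]=[CH:5][C@@H:4]1[B:1](OC)OC>>CC[C@@:7]1([B:1](OC)OC)[CH:2]=[CH:8][CH:5]=[CH:4]1`, from the mirror image of the same reactant and with the same labels, though either enantiomer can take either path. Here B1-C7 forms, and C7 ends up bearing both the ethyl group and the boron. C4-C5 and C2-C8 rise to double bonds, while C7-C2 and C8-C5 drop to single bonds. C4 and C5 each keep their hydrogen in this product.

Three questions are open. How far has the new bond come at each transition state? How high is each barrier? Where do the two transition states differ?

The charges are IAO charges and the bond orders are of Wiberg's kind, in the IAO basis, at B3LYP-D3(BJ)/def2-SVP. Take the shift away from the group. B1-C5 stands at 53% of its change in bond order at the transition state of the shift away from the group path. Now the shift onto the substituted carbon. B1-C7 stands at 53% of its change in bond order at the transition state of the shift onto the substituted carbon path. As for the place of these saddle points along their paths, the transition state is central in both paths.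

Next come the barriers. For both paths, unless something else is named, an energy here is an electronic energy at ωB97M-V/def2-TZVP on geometries from B3LYP-D3(BJ)/def2-SVP in the gas phase, and a barrier is counted from the reactant at its lowest located minimum. Going from the shift onto the substituted carbon path to the shift away from the group path lowers the barrier in electronic energy above the reactant at its lowest located minimum at ωB97M-V/def2-TZVP//B3LYP-D3(BJ)/def2-SVP in the gas phase by 4.7 kcal/mol, from 20.4 kcal/mol to 15.7 kcal/mol. The shift away from the group path is favoured over the shift onto the substituted carbon path, of the paths computed.

What do the two transition states have in common, and what do they have apart? The two paths are about the same in the share of its change in bond order that B1-C4 has made, the charge on B1 and the charge on C4, all at the transition state. The atoms that differ are the receiving carbons, C5 on one path and C7 on the other. The calculation has a charge of -0.21 e on C5 at the transition state of the shift away from the group path, beside a charge of -0.06 e on C7 at the transition state of the shift onto the substituted carbon path.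

What about the two products, each measured against the reactant? The reaction energy in electronic energy between the reactant and the product, each at its lowest located minimum at ωB97M-V/def2-TZVP//B3LYP-D3(BJ)/def2-SVP in the gas phase on the shift onto the substituted carbon path, 5.2 kcal/mol, is higher than that on the shift away from the group path, 0.7 kcal/mol. A second comparison of the barriers remains: the barrier in electronic energy above the reactant at its lowest located minimum at B3LYP-D3(BJ)/def2-SVP in the gas phase on the shift onto the substituted carbon path, 20.6 kcal/mol, is higher than that on the shift away from the group path, 15.8 kcal/mol.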